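Which bonds have to be made in `O=[C:4]=[CH2:5].CC(F)=[C:6]=[O:2]>>C/C(F)=[C:6]1/[CH2:5][C:4](=O)[O:2]1`? Two: C5-C6 and C4-O2. Which bonds have to give something up? C5-C4 and C6-O2, each drawn as a double bond on the left and as a single bond on the right. Now, what are these molecules? On the left of the arrow stand two ketenes, the parent one, `C=C=O`, and a substituted one, `CC(F)=C=O`. On the right stands a single molecule, `C/C(F)=C1/CC(=O)O1`. The step drawn here, read from left to right, is a [2+2] cycloaddition of two ketenes to a 4-alkylidene beta-lactone (the diketene type).

Take the parent ketene. Its chain runs from an oxygen through C4 to C5. C5 is a methylene end with two hydrogens, and C4 is doubly bonded to both of its neighbours.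

Now the substituted ketene. Its chain runs from O2 through C6 to a carbon that bears a fluorine and a methyl group. What stands next to C6, then, is that substituted carbon, and C6 itself carries no hydrogen.

What happens to the four bonds? C5 joins C6, and the new bond C5-C6 forms. C4 joins O2, and the new bond C4-O2 forms. C5-C4 drops to a single bond. C6-O2 drops to a single bond as well. Does either of them break outright? No: C5 stays bonded to C4, and O2 stays bonded to C6.

The product holds a four-membered ring. Walk round it and you meet C6, C5, C4 and O2, then C6 again.

What stands outside that ring? C4 keeps its own oxygen, as a carbon-oxygen double bond. C6 keeps its double bond to the carbon with the fluorine and the methyl group, and this is the alkylidene group of the product. C5 keeps its two hydrogens and bears no other group.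

Now count the neighbours. C4 ends with three: C5, O2 and its carbonyl oxygen. C6 also ends with three: C5, O2 and the substituted carbon. Those are the structures at the two ends of the path, and the path from the saddle point runs down to both of them.

At B3LYP-D3(BJ)/def2-SVP in the gas phase: electronic energies, counted from the complex of the two partners; a bond's progress is the share made of its change in Wiberg bond order between the path's two ends. The step has a barrier of 12.1 kcal/mol and a reaction energy of -36.1 kcal/mol. The saddle point in numbers: C5-C6 1.59 Å (bond order 0.79) and C4-O2 2.45 Å (bond order 0.16). There the two forming bonds have come 47% of their way on the mean; in its class, 251 steps computed alike, the median is 33% and eight of ten lie between 26% and 44%: this step lies over the upper end of that span. Of these steps the half with a reaction energy of -30.8 kcal/mol or under has its saddle points at a median of 28%, the other half at 39%: in this class the bonds have come less far at the saddle points of the more downhill steps; this step is of the more downhill half. Three classes, computed alike and ordered by their median reaction energies, each with that median and, behind it, the median of how far the bonds have come at its saddle points: 78 steps of the kind a Diels-Alder reaction with an alkyne as the dienophile: -54.9 kcal/mol, 29%; this step's own class, 251 steps: -30.8 kcal/mol, 33%; 67 steps of the kind a [1,7]-sigmatropic hydrogen shift: -3.7 kcal/mol, 49%. Of every 100 steps of this step's class 97 have the bond in C5-C6's place further along at the saddle point, 0 the one in C4-O2's place, and in 3 the two are level or no call can be made; in this step C5-C6 is the further along. Within 11 points of the median of this step's class: there lie eight of ten or more of its steps, and so much a next step of the class has to allow for; less far the more downhill that next step is.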